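Which bonds change in this step, `CO[C@:6]12[CH:2]=[CH:9][C@H:3]([O:8][C:5]1=O)[CH:10]=[C:11]2OC>>CO[c:6]1[cH:2][cH:9][cH:3][cH:10][c:11]1OC.O=[C:5]=[O:8]`?

Two bonds have to break, C6-C5 and C3-O8, and the bonds to be made are double bonds between atoms that are already joined. The step drawn here, read from left to right, is a retro-Diels-Alder loss of carbon dioxide from the bicyclic adduct of a 2-pyrone and an alkyne. Start with the reactant, `CO[C:11]1=[CH:10][C@@H:3]2[CH:9]=[CH:2][C@@:6]1(OC)[C:5](=O)[O:8]2`. C6 and C3 are its two bridgeheads, and three bridges of two atoms each run between them: C2 and C9, C11 and C10, C5 and O8. C6 bears a methoxy group and C3 bears a hydrogen. C2 is double-bonded to C9, C10 is double-bonded to C11, and C11 carries the second methoxy group. In the third bridge, C5 is a carbonyl carbon, bonded to C6 and, through O8, to C3. Breaking C6-C5 and C3-O8 frees that bridge as carbon dioxide, `O=[C:5]=[O:8]`, in which O8-C5 rises to a double bond. What is new in `CO[c:6]1[cH:2][cH:9][cH:3][cH:10][c:11]1OC` is a benzene ring made of C6, C2, C9, C3, C10 and C11. In that ring, C6 bears its methoxy oxygen, C2 and C11, and C3 bears its hydrogen, C9 and C10.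

Barriers from the reactant at its lowest located minimum, in electronic energy, in the gas phase, on geometries optimised at B3LYP-D3(BJ)/def2-SVP. 12.4 kcal/mol at B3LYP-D3(BJ)/def2-SVP, 10.3 kcal/mol at B3LYP-D3(BJ)/def2-TZVP: this step's barrier moves by -2.1 kcal/mol between the two. Over 357 steps of the class, computed alike, that change has a median of -1.6 kcal/mol; its middle eight tenths run from -2.0 kcal/mol to -1.3 kcal/mol: this step lies under the lower end of that span. For a next step of this class computed alike, add the class's median to its barrier at B3LYP-D3(BJ)/def2-SVP and allow 0.4 kcal/mol either way for the barrier at B3LYP-D3(BJ)/def2-TZVP: in the class itself that held for eight of ten or more of the steps. This step's own barriers, 12.4 kcal/mol at B3LYP-D3(BJ)/def2-SVP and 10.3 kcal/mol at B3LYP-D3(BJ)/def2-TZVP, differ by 2.1 kcal/mol; the sum with the median, 10.8 kcal/mol, is 0.5 kcal/mol off, outside the allowance. This step is one of the 357 steps counted.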